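How high is the barrier for this step, `c1(cc2[c:2](c(=O)n(cc2C(N2CCCCC2)=O)-c2ccc3onc(C)c3c2)[cH:1][c:3]1OC)OC.[CH3:8]>>N1(C(c2cn(-c3ccc4c(c(C)no4)c3)c(=O)[c:2]3c2C=C(OC)[C:3]([C@H:1]3[CH3:8])OC)=O)CCCCC1`, and how long is the new bond at the saddle point?

On seeing these structures, the forecaster reasoned that the transition state should be early. It reasoned that the barrier should depend mainly on the aromatic stabilisation lost and on how well the new radical could spread. The forecaster assumed plain benzene as its yardstick, and it expected this ring to cost less. The forecaster expected C1 to act like the alpha position of a naphthalene because it stood next to the ring-fusion carbon C2. The developing radical should spread into the pyridone ring and toward the lactam carbonyl, and that should lower the barrier. The forecaster thought that the methoxy group on C3 would help the radical there only slightly. The forecaster argued that the lactam carbonyl would add repulsion near the incoming methyl and would also make the ring a little more electron-poor. It judged that these effects would roughly cancel. The early transition state should leave C1-C8 long, close to its value in related additions to arenes.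

Now let us look at the step as drawn, one piece at a time. The step is an attack of a small carbon radical at a carbon of a six-membered aromatic ring. C8 is the carbon of the methyl radical. In the reactant, C1 carries a hydrogen and is bonded to C2 and C3. In the product, C1 bears that hydrogen and C8, while C3 carries a methoxy group and the unpaired electron. C1-C8 forms, and C1-C3 and C2-C1 each drop to a single bond.

We need one convention before any energy appears: the measure is gas-phase electronic energy, from the separated molecules. Energies and structures were produced by a neural network potential named OrbMol v2.

So, how high is the barrier? The calculation returns a barrier of 6.6 kcal/mol. The blind guess of 7.0 kcal/mol for the barrier was 0.4 kcal/mol too high. The path began from one starting conformer.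

Next comes a reaction energy of -19.2 kcal/mol between the separate, relaxed molecules of both sides.

Let us turn from energies to lengths, and take the ring bonds around C1 one at a time. The optimised structures have C1-C3 at 1.37 Å in the path's first minimum, C1-C3 at 1.39 Å at the transition state and C1-C3 at 1.49 Å at the product end. For the other ring bond, the computed values are C2-C1 at 1.41 Å at the path's reactant end, C2-C1 at 1.43 Å in the transition state and C2-C1 at 1.50 Å at the path's end.

That leaves the second half of your question, the new bond. The computation yields a C1-C8 separation of 1.55 Å at the end of the path and C1-C8 at 2.20 Å in the transition structure. The guess of 2.30 Å for C1-C8 ended up 0.10 Å too long. The potential mimics ωB97M-V with def2-TZVPD. A fit to DFT on similar steps raised the energy of the separated reactants by four tenths of a kcal/mol.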